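Bonds to make and break, from `O=c1o[cH:9][cH:6][cH:3][cH:5]1.COC(=O)[C:2](F)=[CH2:7]>>COC(=O)[C@@:2]1(F)[C@@H:9]2OC(=O)[C@@H:5]([CH:3]=[CH:6]2)[CH2:7]1`: C5-C7 is a new bond, and C9-C2 is a new bond. As drawn, from left to right, this step is a Diels-Alder reaction of a 2-pyrone with an alkene. On the left stands the pyrone `O=c1[cH:5][cH:3][cH:6][cH:9]o1`, a six-membered ring lactone. Going round from the ring oxygen, the ring runs through C9, C6, C3 and C5 to the carbonyl carbon. Its partner `[CH2:7]=[C:2](F)C(=O)OC` is the methyl ester of an alkene: C2 carries a fluorine and the ester group, and C7 is a methylene end. C9 carries one hydrogen beside the ring oxygen, and C5 carries one hydrogen beside the carbonyl carbon. Nothing on the drawing is cut outright. The other changes are changes of drawn bond order. C7-C2 drops to a single bond. C5-C3 drops to a single bond. C6-C9 drops to a single bond. C3-C6 rises to a double bond. The product `COC(=O)[C@:2]1(F)[CH2:7][C@@H:5]2[CH:3]=[CH:6][C@H:9]1OC2=O` is a bicyclic lactone with C9 and C5 as bridgeheads, joined by three two-atom bridges: the ring oxygen with the carbonyl carbon, C6 with C3, and C2 with C7. The energies are electronic, in the gas phase; a reaction energy is the difference between the separate, relaxed molecules of the two sides; one set of geometries, optimised at B3LYP-D3(BJ)/def2-SVP, serves both levels. This step's reaction energy reads -24.0 kcal/mol at B3LYP-D3(BJ)/def2-SVP and -29.6 kcal/mol at ωB97M-V/def2-TZVP: a shift of -5.6 kcal/mol. Among the 317 steps counted for this class, shifts run from -6.4 kcal/mol to -4.2 kcal/mol in eight cases of ten, with a median of -5.2 kcal/mol; this step is among those counted and lies inside that span. For a further step of this class, take 5.2 kcal/mol off its reaction energy at B3LYP-D3(BJ)/def2-SVP to estimate the one at ωB97M-V/def2-TZVP, allowing 1.2 kcal/mol, as far as that span reaches from the median; the margin tells how well the one level can stand in for the other in this class, not how accurate either is. Applied to this step, the rule turns -24.0 kcal/mol into -29.2 kcal/mol (less 5.2 kcal/mol); at ωB97M-V/def2-TZVP the calculation gives -29.6 kcal/mol; 0.4 kcal/mol apart, inside the margin.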